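`CO[C:7](=[CH2:6])/[CH:2]=[CH:8]/COC/[CH:1]=[CH:5]/OC`

Which bonds have to be made and which broken among C6-C5, C8-C1, C7-C2, C6-C7, C2-C8 and C5-C1 in `CO[C:7](=[CH2:6])/[CH:2]=[CH:8]/COC/[CH:1]=[CH:5]/OC>>CO[C:7]1=[CH:2][C@@H:8]2COC[C@H:1]2[C@H:5](OC)[CH2:6]1`? The step drawn here, read from left to right, is an intramolecular Diels-Alder reaction. Two bonds form, C6-C5 and C8-C1, and no bond breaks; the other four labelled bonds change their order. One molecule carries both reacting parts. The diene is the chain C6, C7, C2, C8, with double bonds at C6-C7 and C2-C8 and a single bond at C7-C2. C6 is a terminal methylene carbon with two hydrogens, C7 bears a methoxy group, C2 bears one hydrogen, and C8 bears one hydrogen and one end of a tether. The dienophile is the double bond C5-C1. C5 bears one hydrogen and a methoxy group, and C1 bears one hydrogen and the other end of the tether. That tether runs from C8 through a methylene group, an ether oxygen and another methylene group to C1, three atoms in all. Of the two new bonds, C6-C5 joins the methylene end of the diene to the methoxy-bearing carbon of the dienophile, and C8-C1 joins the two carbons that carry the tether. C6-C7 drops to a single bond, C2-C8 drops to a single bond, C5-C1 drops to a single bond, and C7-C2 rises to a double bond. The product has a new six-membered carbon ring of C7, C2, C8, C1, C5 and C6 and a new five-membered ring of C8, C1, the two methylene groups and the oxygen, the two rings sharing C8-C1. C7 now bears its methoxy group on the ring double bond, C5 bears a methoxy group and one hydrogen as a saturated ring carbon, and C6 is a ring methylene. B3LYP-D3(BJ)/def2-SVP, gas phase, for energies, geometries and harmonic frequencies alike; in this class one molecule passes through the saddle point, and both barriers count from the reactant at its lowest located minimum. Vibrations keep half a quantum each even at absolute zero: the zero-point energy; its change on the way to the saddle point goes into the barrier. A correction of +0.2 kcal/mol leads from 29.4 kcal/mol in electronic energy to 29.6 kcal/mol with zero-point energy. 338 reactions counted for the class: a median correction of +0.8 kcal/mol, four in five between +0.4 kcal/mol and +1.1 kcal/mol. What to try on a further reaction of the class: add 0.8 kcal/mol, allow a margin of 0.4 kcal/mol; at least four cases in five stayed inside that. Here: 30.2 kcal/mol by the sum, 29.6 kcal/mol by the calculation: 0.6 kcal/mol apart, outside the margin.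

How often such an estimate holds was counted on some computed cases of the class; for further cases it may hold less often.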